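`CC(C)[C:4]1=[C:9](c2ccccc2)[O:1][C:7](=[O:8])[C:5]1=[O:10]`

What sits where, as drawn: C4 carries an isopropyl group, C9 carries a phenyl group, and C7 and C5 each carry a carbonyl oxygen, O8 on C7 and O10 on C5. The step on one line: `CC(C)[C:4]1=[C:9](c2ccccc2)[O:1][C:7](=[O:8])[C:5]1=[O:10]>>CC(C)[C:4]([C:9](c1ccccc1)=[O:1])=[C:5]=[O:10].[C-:7]#[O+:8]`. The step drawn here, read from left to right, is a loss of carbon monoxide from a furan-2,3-dione to an alpha-oxoketene.

The reactant is a single five-membered ring with one oxygen and four carbons in it. Going round from the ring oxygen: O1 is bonded to C9 and to C7, C7 is bonded to C5, C5 to C4, and C4 is joined to C9 by the one carbon-carbon double bond of the ring. C4 and C9 are the two ring atoms that bear carbon groups outside the ring. C7 has three neighbours: O1, C5 and O8.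

Two bonds break, O1-C7 and C7-C5, and both are bonds of C7. That takes C7 and O8 out of the ring as carbon monoxide, `[C-:7]#[O+:8]`, drawn with a formal minus charge on C7 and a formal plus charge on O8. C7-O8 rises to a triple bond. The other product is the open chain `CC(C)[C:4](=[C:5]=[O:10])[C:9](=[O:1])c1ccccc1`, whose one remaining ring is the phenyl group. O1-C9 rises to a double bond, which makes C9 a ketone carbon bearing the phenyl group and C4. C4-C9 drops to a single bond. C5-C4 rises to a double bond, and C5 is now doubly bonded to both C4 and O10, with the isopropyl group on C4. C5-O10 is drawn as a double bond on both sides of the arrow.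

Electronic energies in the gas phase, barriers from the reactant at its lowest located minimum; both levels on geometries from B3LYP-D3(BJ)/def2-SVP. -1.3 kcal/mol: by so much this step's barrier moves from M06-2X/def2-TZVP, 34.2 kcal/mol, to ωB97M-V/def2-TZVP, 32.9 kcal/mol. The class's own record, 219 steps computed alike: a median move of -1.0 kcal/mol, eight of ten from -1.5 kcal/mol to -0.4 kcal/mol: this step lies inside that span. The barrier at M06-2X/def2-TZVP with the class's median added came within 0.6 kcal/mol of the barrier at ωB97M-V/def2-TZVP in eight of ten or more of these steps: allow for as much on a next step of the class. Tried on this step: 33.2 kcal/mol expected, 32.9 kcal/mol found at ωB97M-V/def2-TZVP: off by 0.3 kcal/mol, inside the allowance.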